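The bonds to be made and broken stand in the drawn reaction, `CO[CH2:4][CH2:8][S@:9](C)=[O:5]>>CO[CH:4]=[CH2:8].C[S:9][OH:5]`: H4-O5 forms, while H4-C4 and C8-S9 break. The step drawn here, read from left to right, is a sulfoxide syn elimination.

What is the reactant? It is `CO[CH2:4][CH2:8][S@:9](C)=[O:5]`. S9 bears a methyl group, the methylene carbon C8 and the oxygen O5, which is drawn double-bonded to it, and S9 is a stereocentre as drawn. C8 is joined to C4, and C4 bears the methoxy oxygen, H4 and a second hydrogen.

How are the reacting atoms linked? C4, C8, S9 and O5 stand in one chain, and H4 passes from one end of that chain to the other.

What comes out? Two molecules form, `[CH2:8]=[CH:4]OC` and `C[S:9][OH:5]`. S9-O5 drops to a single bond and C4-C8 rises to a double bond, with C4 now bearing the methoxy group and one hydrogen, and C8 two hydrogens. S9 now bears the methyl group and O5, and O5 bears the former H4.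

Gas phase, electronic energies, barriers from the reactant at its lowest located minimum; the geometries come from B3LYP-D3(BJ)/def2-SVP.

-0.3 kcal/mol: by so much this step's barrier moves from B3LYP/def2-SVP, 26.3 kcal/mol, to B3LYP-D3(BJ)/def2-SVP, 26.0 kcal/mol. The median move among 121 steps of its class computed alike is +1.0 kcal/mol; eight of ten are found in the span from +0.1 kcal/mol to +2.1 kcal/mol: this step lies under the lower end of that span. In size the class's median move, +1.0 kcal/mol, stays under the allowance, so the allowance matters more; the B3LYP-D3(BJ)/def2-SVP barrier of a next step computed alike is estimated from its B3LYP/def2-SVP barrier by adding the class's median, and 1.1 kcal/mol is the allowance: it held in eight of ten or more of these steps. With no median added, this step's two barriers, 26.3 kcal/mol and 26.0 kcal/mol, are 0.3 kcal/mol apart; the median puts the sum at 27.3 kcal/mol, a distance of 1.3 kcal/mol: outside the allowance; on this step the median added makes the miss larger, not smaller. This step is one of the 121 steps counted. On the same geometries the more reliable ωB97M-V/def2-TZVP gives this step a barrier of 39.6 kcal/mol.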